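In `[CH:1]#[N+:9][NH-:3].CCO[C:2](C)=[CH2:5]>>CCO[C@@:2]1(C)[NH:3][N:9]=[CH:1][CH2:5]1`, the bonds that have to be made are C1-C5 and N3-C2.

The step drawn here, read from left to right, is a 1,3-dipolar cycloaddition of a nitrile imine to an alkene.

What are the two molecules on the left? The nitrile imine is a chain of three heavy atoms. C1 carries one hydrogen and a triple bond to N9, N9 carries the formal positive charge, and N3 carries one hydrogen and the formal negative charge. The alkene has a methylene end, C5, doubly bonded to C2, and C2 carries an ethoxy group and a methyl group.

What stands on the right? One neutral molecule with a ring of five atoms: C2, N3, N9, C1 and C5.

Which drawn bonds change besides the two new ones? C1-N9, triple on the left, is a double bond on the right, and C5-C2 drops to a single bond.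

What has become of the carbon ends? C2 is a stereocentre, drawn as one enantiomer, and C5 is a ring methylene.

Everything here is at B3LYP-D3(BJ)/def2-SVP in the gas phase, the geometries and harmonic frequencies too; the class is one in which two molecules become one; a reaction energy here is the product side's energy less the reactant side's, taken between the separate, relaxed molecules of the two sides.

The electronic reaction energy of this step, -62.6 kcal/mol, becomes -56.9 kcal/mol with zero-point energy: the correction amounts to +5.7 kcal/mol.

Every vibration keeps some energy even at absolute zero, its zero-point energy; two molecules end as one, so free motion has turned into further vibrations, and the product side holds more zero-point energy.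

Over 22,029 computed steps of every class in which two molecules become one (up to 28 non-hydrogen atoms), the corrections centre on a median of +4.5 kcal/mol, with four in five between +3.4 kcal/mol and +5.6 kcal/mol; for a step whose class is not counted, that gives: electronic reaction energy plus 4.5 kcal/mol, margin 1.1 kcal/mol. That count is mostly of cycloadditions, though, and a whole class of any kind can lie outside its margin.

The 324 steps counted for this class have their median correction at +5.7 kcal/mol, and four in five of the corrections lie between +4.5 kcal/mol and +6.3 kcal/mol; the step told here stands inside that range.

The class's rule gives a further step's reaction energy with zero-point energy as its electronic reaction energy plus 5.7 kcal/mol, give or take 1.2 kcal/mol, that range's farthest reach from its median; what the margin covers is the correction's spread, not the error of a reaction energy.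

Here the rule by the count of molecules yields -58.1 kcal/mol and the calculation -56.9 kcal/mol: a gap of 1.2 kcal/mol, outside that rule's margin of 1.1 kcal/mol.

The class's rule on this step: -62.6 kcal/mol plus 5.7 kcal/mol gives -56.9 kcal/mol, which is the computed value to the tenth; on this step the class's rule is the closer of the two.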